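We write the reaction on the board, `C[Se@@:3]([CH2:5][C:7](c1ccc(Cl)cc1)=[CH2:1])=[O:2]>>C[Se:3][O:2][CH2:1][C:7](c1ccc(Cl)cc1)=[CH2:5]`, and read off the bonds that have to change: C1-O2 forms and C5-Se3 breaks. In the same step, as drawn, C7-C5 rises to a double bond, C1-C7 drops to a single bond and Se3-O2 drops to a single bond. Selenium starts out bonded to the methyl group, to C5 and to O2, and it ends bonded to the methyl group and to O2 alone. Oxygen ends up on C1, the methylene end of the original alkene, and C5, which held selenium, becomes the new alkene terminus. The chlorophenyl group stays on C7 on both sides of the arrow. At the transition state the reacting atoms C1, C7, C5, Se3 and O2 form a ring of five atoms.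

The step drawn here, read from left to right, is a [2,3]-sigmatropic rearrangement of an allylic sulfoxide or selenoxide (the Mislow-Evans type).

Now we turn to one phrase that we all use loosely: the barrier of this step. How high is it? Counted from where? Does the number stay put when we keep the geometries and change the method? And what happens when we surround the molecule with a continuum? We leave these questions open until there are numbers on the board.

We need a convention before any energy: unless something else is named, an energy here is an electronic energy at ωB97M-V/def2-TZVP on geometries from B3LYP-D3(BJ)/def2-SVP in the gas phase, and a barrier is counted from the reactant at its lowest located minimum. In the calculation, the saddle point carries a barrier of 17.7 kcal/mol in electronic energy above the reactant at its lowest located minimum at ωB97M-V/def2-TZVP//B3LYP-D3(BJ)/def2-SVP in the gas phase.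

One molecule goes in, so separated partners play no part here. The path does have a minimum at its reactant end, though, and that is a starting point of its own. Counted from there, the saddle point carries a barrier of 16.5 kcal/mol in electronic energy above the minimum at the reactant end of the path at ωB97M-V/def2-TZVP//B3LYP-D3(BJ)/def2-SVP in the gas phase.

Next we hold the geometries fixed and change the method. The barrier in electronic energy above the reactant at its lowest located minimum in the gas phase, always with the saddle point and the minima on both sides as optimised at B3LYP-D3(BJ)/def2-SVP, comes to 10.9 kcal/mol at B3LYP-D3(BJ)/def2-SVP, 15.0 kcal/mol at M06-2X/6-31G(d), 15.3 kcal/mol at PBE0-D3(BJ)/def2-TZVP and 17.7 kcal/mol at ωB97M-V/def2-TZVP. Taking the geometry's own level as the reference, in electronic energy in the gas phase, the change from B3LYP-D3(BJ)/def2-SVP to M06-2X/6-31G(d)//B3LYP-D3(BJ)/def2-SVP raises the barrier, counted from the reactant at its lowest located minimum, by 4.1 kcal/mol. On that reference again, in electronic energy in the gas phase, the change from B3LYP-D3(BJ)/def2-SVP to PBE0-D3(BJ)/def2-TZVP//B3LYP-D3(BJ)/def2-SVP raises the barrier, counted from the reactant at its lowest located minimum, by 4.4 kcal/mol.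

Last come the continuum models, one at a time. Going from the gas phase to a conductor-like polarizable continuum model of acetonitrile at B3LYP-D3(BJ)/def2-SVP, in electronic energy, raises the barrier, counted from the reactant at its lowest located minimum, by 2.0 kcal/mol. With the other model of that medium, going from the gas phase to the SMD (solvation model based on density) continuum model of acetonitrile at B3LYP-D3(BJ)/def2-SVP, in electronic energy, raises the barrier, counted from the reactant at its lowest located minimum, by 1.9 kcal/mol. For a second medium, going from the gas phase to the SMD (solvation model based on density) continuum model of toluene at B3LYP-D3(BJ)/def2-SVP, in electronic energy, moves the barrier, counted from the reactant at its lowest located minimum, by 0.8 kcal/mol, which counts as about the same.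

Where does the step lead? The path closes with a reaction energy in electronic energy between the minima at the two ends of the path at B3LYP-D3(BJ)/def2-SVP in the gas phase that comes to -19.5 kcal/mol. The step has a reaction energy in electronic energy between the minima at the two ends of the path at ωB97M-V/def2-TZVP//B3LYP-D3(BJ)/def2-SVP in the gas phase that comes to -14.9 kcal/mol.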